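Which bonds have to be made and broken between the labelled atoms of `[H]/[O+:9]=[C-:8]/[CH2:2][CH:6]1CC2(C)CC2N1>>CC12CC1N[CH:6]([C:8]([OH:9])=[CH2:2])C2`? In this step a carbon-carbon bond forms, a carbon-carbon bond breaks, a carbon-carbon single bond becomes a double bond and a carbon-oxygen double bond becomes a single bond; the steps of its class, steps that start from one molecule, taken from a public data set and computed anew, all share this pattern of bonds between the same elements. For the class it counts which bonds change and which of them share an atom, nothing else in the molecule; no member has more than 10 non-hydrogen atoms.

Which bonds are these by label? C6-C8 forms and C6-C2 breaks, both in the same step. C6 is the atom that exchanges one carbon partner for another, C2 for C8.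

What is the starting molecule? It is a bicyclic amine. A five-membered ring of one nitrogen and four carbons shares a carbon-carbon edge with a three-membered ring of carbons. The nitrogen bears a hydrogen and is bonded to one of the two shared carbons. The other shared carbon carries a methyl group. C6 stands in the five-membered ring on the far side of the nitrogen from the shared carbon.

What sits at the reacting atoms? C6 is bonded to the ring nitrogen, a ring methylene, one hydrogen and C2. C2 is a methylene that links C6 to C8. C8 has two neighbours, C2 and O9, bears no hydrogen and carries a formal negative charge. O9 carries a formal positive charge and bears a hydrogen.

What becomes of the remaining two bonds? C8-O9 drops to a single bond and C8-C2 rises to a double bond. At the saddle point C2, C6 and C8 form a three-membered ring, and O9 lies outside it.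

What is new in the product? C6 now carries an enol side chain: C8 bears a hydroxy group through O9, and C2 is a terminal methylene end. The formal charges of the reactant are gone.

B3LYP-D3(BJ)/def2-SVP, gas phase, for energies, geometries and harmonic frequencies alike; in this class one molecule passes through the saddle point, and both barriers count from the minimum at the reactant end of the path. A barrier with zero-point energy is the electronic barrier plus the change in the energy that vibrations retain at absolute zero. In electronic energy the barrier is 30.4 kcal/mol, with zero-point energy 28.5 kcal/mol: this step's correction comes to -1.9 kcal/mol. Four in five of 46 counted steps of the class show a correction from -1.9 kcal/mol to -0.7 kcal/mol, median -1.1 kcal/mol; this step's correction lies at the lower end of that range. With only the electronic barrier of a further step in hand: take off 1.1 kcal/mol, keep 0.8 kcal/mol as margin; at least four of five counted steps lay inside. Here: 29.3 kcal/mol with the median correction, 28.5 kcal/mol by the calculation: 0.8 kcal/mol apart, inside the margin.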